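Which bonds change in `C1CC1[C:1]1=[CH:4][CH:5]=[CH:7][C@H:9]1[SiH3:8]>>C1CC1[C:1]1=[CH:9][C@H:7]([SiH3:8])[CH:5]=[CH:4]1`, and how high is the barrier of this step?

Si8-C7 has to be made and Si8-C9 has to be broken. The step drawn here, read from left to right, is a [1,5]-sigmatropic shift of a silyl group around a cyclopentadiene ring.

Let us go through the structures slowly. The reactant is a five-membered carbon ring with two substituents. Its ring atoms, read round the ring, are C1, C4, C5, C7 and C9. Two double bonds are drawn in it, C4-C1 and C7-C5. C9 is the one saturated ring carbon: it is joined by single bonds to its ring neighbours C1 and C7, and it bears the silyl group and one hydrogen. The silicon of that group is Si8, and it carries three hydrogens. C1 bears the cyclopropyl group. C4, C5 and C7 each bear one hydrogen.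

Now take the changes one at a time. Si8 has to pass from C9 to C7, the other ring neighbour of C9. Si8-C9 breaks and Si8-C7 forms. The drawn double bonds change places as well: C7-C5 drops to a single bond, and C4-C1 drops to a single bond, while C9-C1 rises to a double bond and C5-C4 rises to a double bond. Each ring carbon keeps the hydrogen it has, and the cyclopropyl group is drawn alike on both sides of the arrow.

New in the product, `[SiH3:8][C@@H:7]1[CH:5]=[CH:4][C:1](C2CC2)=[CH:9]1`, is C7 as the saturated ring carbon, bearing Si8 and one hydrogen, and C9 as a doubly bonded ring carbon bearing one hydrogen. C9 now stands between C1 and C7.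

Counted from the reactant at its lowest located minimum: electronic energies, gas phase, geometries from B3LYP-D3(BJ)/def2-SVP throughout. This step's barrier is 14.6 kcal/mol at B3LYP/def2-SVP and 14.7 kcal/mol at B3LYP-D3(BJ)/def2-SVP: it moves by +0.1 kcal/mol. That move has a median of -0.4 kcal/mol in its class (212 steps computed alike) and runs from -1.1 kcal/mol to +0.4 kcal/mol in eight of ten: this step lies inside that span. A small median move, -0.4 kcal/mol: on a next step of this class computed alike allow for 0.8 kcal/mol around the barrier at B3LYP/def2-SVP with the median added: so near the sum came to the barrier at B3LYP-D3(BJ)/def2-SVP in eight of ten or more of these steps. For this step too the sum came within the allowance: 14.2 kcal/mol, 0.5 kcal/mol from its barrier at B3LYP-D3(BJ)/def2-SVP.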